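The bonds to make and break in `O=[c:2]1[o:7][n:5][c:3]([CH3:6])[o:4]1>>[CH3:6][N:5]=[C:3]=[O:4].O=[C:2]=[O:7]`: C6-N5 forms, and C6-C3, N5-O7 and C2-O4 break. Two other bonds change order as drawn: C3-O4 rises to a double bond, and O7-C2 rises to a double bond.

The reactant, `[CH3:6][c:3]1[n:5][o:7][c:2](=O)[o:4]1`, is a five-membered ring with no formal charges. Walking round it from the carbonyl carbon: C2, O7, N5, C3, O4, and back to C2. C2 carries the exocyclic oxygen, so it already has one double bond to oxygen. C3 carries the methyl group, whose carbon is C6. N5-O7 is the ring's one bond between two heteroatoms.

Note to self: cut the ring at N5-O7 and at C2-O4 and it falls into two fragments. One is C2 with O7 and the carbonyl oxygen, which is carbon dioxide, `O=C=O`. The other is C3, N5 and O4, with the methyl group still on C3. That fragment needs one further change to reach `[CH3:6][N:5]=[C:3]=[O:4]`, where the methyl group stands on N5 and C3 has N5 and O4 as its two neighbours. So the methyl group shifts from C3 to the adjacent ring atom N5.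

Check the end of each oxygen. O4 starts bonded to C2 and C3 and ends as a terminal oxygen on C3. O7 starts bonded to N5 and C2 and ends as a terminal oxygen on C2. Tally: three bonds break, one forms, and one reactant gives two products. The three hydrogens stay on C6 throughout. In the calculation all of this is a single step with one saddle point between reactant and products. How high is that saddle point?

Energies are electronic, at B3LYP-D3(BJ)/def2-SVP; the barrier is counted from the minimum at the reactant end of the path; each number in a solvent rests on single points at the gas-phase geometries and is set against the gas phase; 0.5 kcal/mol or less counts as about the same. For this step the calculation finds a barrier of 40.4 kcal/mol in the gas phase. With the conductor-like model, acetonitrile raises the barrier by 1.1 kcal/mol; toluene raises it by 0.5 kcal/mol: the second counts as about the same as in the gas phase. With SMD, acetonitrile raises the barrier by 1.2 kcal/mol; toluene raises it by 0.7 kcal/mol. The conductor-like model and SMD lie within 0.5 kcal/mol of each other in the barrier, for each solvent. By charge is meant the IAO charge. The labelled atoms are the ring atoms C2, O4, C3, N5 and O7 and the methyl carbon C6, and the bonds that change at them are C6-N5, which forms, C6-C3, N5-O7 and C2-O4, which break, and C3-O4 and O7-C2, which each rise to a double bond. Signs aside, the labelled atoms bear 0.36 e more charge at the transition state than at the reactant end of the path. In every 100 steps computed alike whose labelled atoms bear over 0.10 e more charge, signs aside, at the transition state, acetonitrile in the conductor-like model lowers the barrier in 64, raises it in 16 and leaves it about the same in 20: this step belongs to the 16 with the higher barrier; in SMD acetonitrile raises this step's barrier.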